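`C[C:5](C)=[CH:6][CH:8]=[O:7]`

Two methyl groups sit on C5, a single hydrogen on C6, and a single hydrogen on C8, the carbon that carries the oxygen O7, in this step: `C[C:5](C)=[CH:6][CH:8]=[O:7]>>C[C:5]1(C)[O:7][CH:8]=[CH:6]1`. The steps classed with this one are steps that start from one molecule, taken from a public data set and computed anew; they share one pattern of bonds with it: a carbon-oxygen bond forms, a carbon-carbon single bond becomes a double bond, a carbon-carbon double bond becomes a single bond and a carbon-oxygen double bond becomes a single bond. The class takes in which changing bonds share an atom and leaves out all else in a structure; in size the members go up to 9 non-hydrogen atoms. The reactant `C[C:5](C)=[CH:6][CH:8]=[O:7]` is an open-chain aldehyde with a carbon-carbon double bond right beside its carbonyl group. C8 is the aldehyde carbon and O7 its oxygen. C5 is the outer end of the carbon-carbon double bond, with no hydrogen on it, and C6 links that double bond to the carbonyl carbon. Read along the chain, the four reacting atoms run C5, C6, C8, O7, joined by a double bond, a single bond and a double bond. The two ends of that chain are the atoms that join. C5-O7 forms. C5-C6 drops to a single bond, C8-O7 drops to a single bond, and C8-C6 rises to a double bond. At the saddle point the reacting atoms form a ring of four atoms. The product `C[C:5]1(C)[CH:6]=[CH:8][O:7]1` is a four-membered ring of three carbons and one oxygen. In it O7 is an ether oxygen between C5 and C8, C5 has four single bonds, and the double bond of the ring lies between C6 and C8. Counted from the minimum at the reactant end of the path: electronic energies, gas phase, geometries from B3LYP-D3(BJ)/def2-SVP throughout. -0.5 kcal/mol: by so much this step's barrier moves from B3LYP/def2-SVP, 52.1 kcal/mol, to B3LYP-D3(BJ)/def2-SVP, 51.6 kcal/mol. For that change the class's median is +0.3 kcal/mol over 123 steps computed alike; eight of ten lie between -0.2 kcal/mol and +0.7 kcal/mol; this step lies under the lower end of that span. The class's median move is small, +0.3 kcal/mol, so it is the allowance that counts; for a next step computed alike expect the barrier at B3LYP-D3(BJ)/def2-SVP within 0.5 kcal/mol of its barrier at B3LYP/def2-SVP plus the class's median: it held in eight of ten or more of these steps. Left as it stands, this step's 52.1 kcal/mol at B3LYP/def2-SVP lies 0.5 kcal/mol from its barrier at B3LYP-D3(BJ)/def2-SVP; the sum with the median, 52.4 kcal/mol, is 0.8 kcal/mol off, outside the allowance; for this one step adding the median widens the miss. This step belongs to the 123 steps counted.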